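`CO[B:9](OC)[CH2:2]/[CH:6]=[CH:1]/C.[CH2:8]=[O:4]`

Which of the bonds C1-C8, B9-O4 and C2-B9 have to be made, and which broken, in `CO[B:9](OC)[CH2:2]/[CH:6]=[CH:1]/C.[CH2:8]=[O:4]>>CO[B:9](OC)[O:4][CH2:8][C@H:1](C)[CH:6]=[CH2:2]`? The step drawn here, read from left to right, is an allylboration of an aldehyde.

What stands on the left? One molecule is a boronic ester: B9 carries two methoxy groups and the methylene carbon C2. C2 is joined to C6, C6 is double-bonded to C1, and C1 carries a methyl group; this double bond is drawn trans. The other molecule is formaldehyde, with C8 double-bonded to O4 and two hydrogens on C8.

What stands on the right? One molecule, a borate ester: B9 carries three oxygens, those of the two methoxy groups and O4, and O4 is joined to the methylene carbon C8.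

Which bonds are new, and which are gone? C1-C8 and B9-O4 are the new bonds, and C2-B9 is lost. C1-C6 drops to a single bond, C6-C2 rises to a double bond, and O4-C8 drops to a single bond.

What sits at the reacting atoms on the product side? C1 carries C8, C6, the methyl group and one hydrogen; it is a stereocentre, drawn in one configuration. C2 is a terminal methylene end, double-bonded to C6, which bears one hydrogen.

A reaction energy is the difference between the separate, relaxed molecules of the two sides; the energies are electronic, in the gas phase; one set of geometries, optimised at B3LYP-D3(BJ)/def2-SVP, serves both levels. The reaction energy of this step is -44.9 kcal/mol at B3LYP/def2-SVP, -49.6 kcal/mol at B3LYP-D3(BJ)/def2-SVP, a shift of -4.7 kcal/mol. Over 98 counted steps of this class, the shift has its median at -5.9 kcal/mol; -7.0 kcal/mol to -4.7 kcal/mol holds eight of ten; this step, one of those counted, lies at the upper end of that span. For a further step in this class, the reaction energy at B3LYP-D3(BJ)/def2-SVP is estimated as the one at B3LYP/def2-SVP less 5.9 kcal/mol, with a margin of 1.2 kcal/mol (how far that span reaches from its median); the margin tells how well the one level can stand in for the other in this class, not how accurate either is. Worked on this step, -44.9 kcal/mol less 5.9 kcal/mol makes -50.8 kcal/mol; at B3LYP-D3(BJ)/def2-SVP the calculation gives -49.6 kcal/mol, a gap of 1.2 kcal/mol, inside the margin.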